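Notes to self on this cycloaddition, starting from what sits where. The diene `Br/[CH:7]=[CH:6]/[CH:1]=[CH2:3]` has bromine on C7 and nothing but hydrogens on C3. The alkene `CO/[CH:4]=[CH:2]/C#N` has the methoxy group on C4 and the cyano group on C2. C3-C4 forms and C7-C2 forms, so a six-membered carbon ring closes. C1-C6 rises to a double bond. C3-C1 drops to a single bond, C6-C7 drops to a single bond, and C4-C2 drops to a single bond. In the product `CO[C@H]1CC=C[C@@H](Br)[C@@H]1C#N` bromine and the cyano group end up on neighbouring ring carbons, with the methoxy carbon next along. The reacting atoms form a ring of six atoms at the saddle point, and the approach is exo.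

Without numbers, what would one say? The forecaster reasoned that the methoxy group pushes density into the alkene while the cyano group pulls it out. It reasoned that this would leave the alkene a partly deactivated acceptor, and that bromine would bias the diene only weakly. The forecaster thought that the diene would also pay something to reach its cisoid form. It therefore expected a barrier somewhat above that of an activated dienophile. For the reaction energy, the forecaster argued that trading two pi bonds for two sigma bonds should release plenty. It expected three adjacent substituents and the lost conjugation of the reactants to take some of that back.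

Convention for everything below: energies are given in electronic energy at ωB97M-V/def2-TZVP//B3LYP-D3(BJ)/def2-SVP in the gas phase, unless something else is named, and a barrier is counted from the separated molecules. For the climb, the calculation finds a 25.7 kcal/mol barrier in electronic energy above the separated molecules at ωB97M-V/def2-TZVP//B3LYP-D3(BJ)/def2-SVP in the gas phase. The blind forecast of 24.0 kcal/mol for the barrier in electronic energy above the separated molecules at ωB97M-V/def2-TZVP//B3LYP-D3(BJ)/def2-SVP in the gas phase came out 1.7 kcal/mol too low, which counts as a hit. Across to the product comes a reaction energy of -40.0 kcal/mol in electronic energy between the separate, relaxed molecules of the two sides at ωB97M-V/def2-TZVP//B3LYP-D3(BJ)/def2-SVP in the gas phase. On that side, the blind forecast of -36.0 kcal/mol for the reaction energy in electronic energy between the separate, relaxed molecules of the two sides at ωB97M-V/def2-TZVP//B3LYP-D3(BJ)/def2-SVP in the gas phase came out 4.0 kcal/mol too high.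

One saddle point, several quotable values: keeping the structures of the saddle point and of the minima on both sides as B3LYP-D3(BJ)/def2-SVP gave them, the barrier in electronic energy above the separated molecules in the gas phase is 19.7 kcal/mol at B3LYP-D3(BJ)/def2-SVP, 23.3 kcal/mol at B3LYP-D3(BJ)/def2-TZVP, 21.7 kcal/mol at M06-2X/6-31G(d), 17.6 kcal/mol at PBE0-D3(BJ)/def2-SVP and 25.7 kcal/mol at ωB97M-V/def2-TZVP. Shifts against the geometry's own level come next. With the other basis set, in electronic energy in the gas phase, the change from B3LYP-D3(BJ)/def2-SVP to B3LYP-D3(BJ)/def2-TZVP//B3LYP-D3(BJ)/def2-SVP raises the barrier, counted from the separated molecules, by 3.6 kcal/mol. In electronic energy in the gas phase, the change from B3LYP-D3(BJ)/def2-SVP to M06-2X/6-31G(d)//B3LYP-D3(BJ)/def2-SVP raises the barrier, counted from the separated molecules, by 2.0 kcal/mol. In electronic energy in the gas phase, the change from B3LYP-D3(BJ)/def2-SVP to PBE0-D3(BJ)/def2-SVP//B3LYP-D3(BJ)/def2-SVP lowers the barrier, counted from the separated molecules, by 2.1 kcal/mol.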